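Start with the groups on the reacting atoms, in the reaction as drawn: `COC(=O)[C:9]1=[C:2](c2ncco2)[N:8](C)[C:5](=[O:3])[C:10]1=[O:1]>>COC(=O)[C:9](/[C:2](c1ncco1)=[N:8]/C)=[C:10]=[O:1].[C-:5]#[O+:3]`. As drawn, from left to right, this step is a loss of carbon monoxide from a pyrrole-2,3-dione to an imidoylketene. The starting molecule is a five-membered ring of C9, C2, N8, C5 and C10, with one nitrogen and four carbons. C5 and C10 are neighbouring carbonyl carbons, C5 bearing O3 and C10 bearing O1. C5 is an amide carbonyl carbon bonded to N8, and N8 carries a methyl group. C10 is a ketone carbonyl carbon bonded to C9. C9 carries the methyl ester group and has a double bond to C2. C2 is also bonded to N8 and carries an oxazole ring, attached through the ring carbon that lies between its nitrogen and its oxygen. Two bonds break, N8-C5 and C5-C10, and both belong to the same carbon. C5 leaves with O3 as carbon monoxide, drawn with a triple bond between the two atoms, a formal minus charge on C5 and a formal plus charge on O3. The five-membered ring opens. N8-C2 rises to a double bond, which gives an imine with the methyl group on N8 and the oxazole ring on C2. C9-C2 drops to a single bond. C10-C9 rises to a double bond, and C10 ends up as the middle carbon of the ketene, with double bonds to C9 and O1. As its zero a barrier has the reactant at its lowest located minimum; every structure stays as optimised in the gas phase; a solvent model changes the energy alone; all barriers rest on electronic energies from B3LYP-D3(BJ)/def2-SVP. For this step a barrier of 44.2 kcal/mol in the gas phase stands beside one of 46.9 kcal/mol in a conductor-like polarizable continuum model of toluene; that makes a shift of +2.7 kcal/mol. With 245 steps of this class counted, the shifts centre on a median of +2.8 kcal/mol, with eight of ten inside +2.1 kcal/mol to +3.2 kcal/mol; this step belongs to those counted and lies within that span. Turning to a further step of this class, the estimate of the barrier in the conductor-like model of toluene is the value in the gas phase plus 2.8 kcal/mol; the margin on that is 0.7 kcal/mol, the farthest that the span runs from its median; the margin is as wide as the shift scatters in the class and says nothing of a model's accuracy. This step's barrier by the rule is 44.2 kcal/mol plus 2.8 kcal/mol, which is 47.0 kcal/mol; the calculation in the conductor-like model of toluene gives 46.9 kcal/mol, a distance of 0.1 kcal/mol, inside the margin; with nothing added the gap would be 2.7 kcal/mol.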